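How can one saddle point carry several barriers, and which number is the barrier?

Start with the bonds. In `[CH:3]#[CH:8].CC[S:1][OH:2]>>CC[S@:1]([CH:8]=[CH2:3])=[O:2]`, C3-H2 and C8-S1 form and O2-H2 breaks. Read the drawing atom by atom: H2 leaves O2 for C3, and C8 attaches to S1. C3-C8 is drawn triple on the left and double on the right, and S1-O2 goes from single to double. S1 keeps its ethyl group and stays bonded to O2, so both reacting ends of the sulfur partner remain in one molecule. The step drawn here, read from left to right, is a syn addition of a sulfenic acid to an alkyne over five centres, giving the vinyl sulfoxide.

The structures tell us what has to happen, but they leave the height of the climb open, and your question is about how that height gets quoted. From which starting point is the climb counted? And how far does the number move when the same geometries are treated by another method?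

We need a convention before any energy can mean anything: the level is ωB97M-V/def2-TZVP//B3LYP-D3(BJ)/def2-SVP in the gas phase, the energies are given in electronic energy and a barrier is counted from the separated molecules, unless something else is named. For this step the calculation arrives at a barrier of 13.3 kcal/mol above the separated molecules, in electronic energy at ωB97M-V/def2-TZVP//B3LYP-D3(BJ)/def2-SVP in the gas phase.

Now take the minimum at the reactant end of the path as the zero. The same saddle point then carries a barrier of 18.2 kcal/mol above the complex of the two partners, in electronic energy at ωB97M-V/def2-TZVP//B3LYP-D3(BJ)/def2-SVP in the gas phase. Nothing about the saddle point has moved between those two statements; the change lies in where the count begins.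

How far apart do the two zeros lie on the method that produced the geometries? Counted from the complex of the two partners the barrier in electronic energy at B3LYP-D3(BJ)/def2-SVP in the gas phase is 6.8 kcal/mol higher than counted from the separated molecules. One caution: in a basis of this size each partner borrows the other's basis functions once the two are close, which lowers the complex and the transition state by a few kcal/mol against the separated molecules (basis-set superposition).

That settles the starting point, and the second question remains. Hold the structures still and change the method alone. On the geometries optimised at B3LYP-D3(BJ)/def2-SVP, the saddle point's and those of the minima on both sides, the barrier in electronic energy above the separated molecules in the gas phase comes to 7.7 kcal/mol at B3LYP-D3(BJ)/def2-SVP, 12.0 kcal/mol at B3LYP/6-31G(d), 12.7 kcal/mol at M06-2X/6-31G(d) and 13.3 kcal/mol at ωB97M-V/def2-TZVP. Each of these can also be read against the method of the geometries. In electronic energy in the gas phase, the change from B3LYP-D3(BJ)/def2-SVP to B3LYP/6-31G(d)//B3LYP-D3(BJ)/def2-SVP raises the barrier, counted from the separated molecules, by 4.3 kcal/mol. Likewise, in electronic energy in the gas phase, the change from B3LYP-D3(BJ)/def2-SVP to M06-2X/6-31G(d)//B3LYP-D3(BJ)/def2-SVP raises the barrier, counted from the separated molecules, by 5.0 kcal/mol.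

So every figure so far belongs to one saddle point, and each one needs its zero and its method named beside it. Where does the step lead once the saddle point is passed?

This path shows a reaction energy that comes to -21.1 kcal/mol between the minima at the two ends of the path, in electronic energy at B3LYP-D3(BJ)/def2-SVP in the gas phase. The same path shows a reaction energy that comes to -27.4 kcal/mol between the minima at the two ends of the path, in electronic energy at ωB97M-V/def2-TZVP//B3LYP-D3(BJ)/def2-SVP in the gas phase.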